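Question: follow the reaction `C[N+:4](=[CH2:9])[N-:1]C(=O)C(F)(F)F.N#CC[C:7]#[CH:2]>>C[N:4]1[CH2:9][C:7](CC#N)=[CH:2][N:1]1C(=O)C(F)(F)F` along its path from the reactant end to the product end.

Answer: Two bonds have to be made, C9-C7 and N1-C2. In the same step C9-N4 drops to a single bond, and C7-C2, a triple bond as drawn on the left, stands as a double bond on the right. The step drawn here, read from left to right, is a 1,3-dipolar cycloaddition of an azomethine imine to an alkyne.

The azomethine imine `C[N+:4](=[CH2:9])[N-:1]C(=O)C(F)(F)F` holds the chain C9, N4, N1. C9 is a methylene end, double-bonded to N4. N4 carries a methyl group and the formal positive charge, and N1 carries the formal negative charge and the trifluoroacetyl group. The alkyne `N#CC[C:7]#[CH:2]` has C2 as its terminal carbon, bearing one hydrogen, while C7 bears the cyanomethyl group. The product `CN1CC(CC#N)=CN1C(=O)C(F)(F)F` contains a five-membered ring. Read with its labels, `C[N:4]1[CH2:9][C:7](CC#N)=[CH:2][N:1]1C(=O)C(F)(F)F` has N4 bonded to C9 and N1, C9 bonded to C7, and C2 bonded to N1, with the cyanomethyl group on C7 and the trifluoroacetyl group on N1.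

What the drawing leaves open are the height of the barrier and the place of the transition state on the path. For the energies, what follows is electronic energy at B3LYP-D3(BJ)/def2-SVP in the gas phase, with each barrier counted from the complex of the two partners, wherever nothing else is named. For the bonds, by bond order is meant the Wiberg bond order in the IAO basis.

Where along the path does the transition state lie? The transition state is reached at 36% of the stretch of the path in which the bonds change. The atoms to look at there are C9 and C7, then N1 and C2. 36% of the way along the stretch of the path in which the bonds change, the electronic energy at B3LYP-D3(BJ)/def2-SVP in the gas phase lies 13.1 kcal/mol above the complex of the two partners; C9-C7 measures 2.23 Å (bond order 0.31), N1-C2 measures 2.26 Å (0.26).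

How far have the two forming bonds changed at this point? At the transition state the two forming bonds stand, on average, at 27% of their change in bond order; under 40% counts as early and over 60% as late, so it is early; the per cent of the stretch measures something else, the place on the way.

How high is the barrier? The calculation puts the climb at a barrier of 13.1 kcal/mol at B3LYP-D3(BJ)/def2-SVP in the gas phase, in electronic energy, above the complex of the two partners. Beside it stands a barrier of 16.5 kcal/mol at ωB97M-V/def2-TZVP//B3LYP-D3(BJ)/def2-SVP in the gas phase, in electronic energy, above the complex of the two partners.

Along the path the bonds change in one stage. The atoms to look at next are again C9, C7, N1 and C2, the four that carry the new bonds. 97% of the way along the stretch of the path in which the bonds change, the electronic energy at B3LYP-D3(BJ)/def2-SVP in the gas phase lies 35.9 kcal/mol below the complex of the two partners; C9-C7 measures 1.53 Å (bond order 0.97), N1-C2 measures 1.56 Å (0.97).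

From the point at 97% of that stretch the energy has 19.3 kcal/mol yet to fall to the minimum at the product end of the path. For this step the calculation gives a -55.2 kcal/mol reaction energy at B3LYP-D3(BJ)/def2-SVP in the gas phase, in electronic energy, between the minima at the two ends of the path.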